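Which bonds have to be made and broken, label by label, in `C[S@:3](=[O:1])[CH2:4][CH2:8]CCl>>C[S:3][OH:1].ClC[CH:8]=[CH2:4]`? As drawn, from left to right, this step is a sulfoxide syn elimination.

H8-O1 forms, while H8-C8 and C4-S3 break. H8 passes from C8 to O1, and C4 leaves S3. C8-C4 rises to a double bond, and S3-O1 drops to a single bond.

What sits at the reacting atoms of `C[S@:3](=[O:1])[CH2:4][CH2:8]CCl`? S3 is a stereocentre as drawn, carrying O1, a methyl group and C4. C4 is a methylene carbon joined to S3 and C8. C8 is also a methylene carbon, bearing H8, another hydrogen and a chloromethyl group.

What comes out? `C[S:3][OH:1]` is methanesulfenic acid, with S3 joined to its methyl group and O1, and the former H8 on O1. `[CH2:4]=[CH:8]CCl` is allyl chloride, with C4 as its terminal methylene carbon and the chloromethyl group on C8.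

One level serves throughout, B3LYP-D3(BJ)/def2-SVP, and the energies are electronic; a solvent model enters by single points alone, on the geometries optimised in the gas phase; every barrier is taken from the reactant at its lowest located minimum. In the gas phase this step's barrier is 24.4 kcal/mol; in a conductor-like polarizable continuum model of toluene it is 25.4 kcal/mol; that makes a shift of +1.0 kcal/mol. In the class as counted, 106 steps, the barrier shifts by a median of +1.1 kcal/mol, in eight of ten steps by +0.4 kcal/mol to +1.6 kcal/mol; this step belongs to those counted and lies within that span. When a further step of the class is taken up, the class's rule gives that step's barrier in the conductor-like model of toluene as the one in the gas phase plus 1.1 kcal/mol, the margin being 0.7 kcal/mol, the span's greatest distance from the median; what the margin covers is the shift's spread among the counted steps, not a model's error; more than half of the median shift is margin here (0.7 kcal/mol of 1.1 kcal/mol): the direction carries to a further step, the size much less so. With this step's own numbers the rule reads 24.4 kcal/mol plus 1.1 kcal/mol, or 25.5 kcal/mol, and the calculation in the conductor-like model of toluene has 25.4 kcal/mol, and that leaves 0.1 kcal/mol, inside the margin; the barrier in the gas phase, left as it is, lies 1.0 kcal/mol from the value computed in the conductor-like model of toluene. This step's gas-phase barrier is better taken from ωB97M-V/def2-TZVP, which on the same geometries gives 35.8 kcal/mol.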